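Question: starting from the two structures, which bonds change when this diazo compound meets this alkene, how high is the barrier, and where does the transition state lie?

The reaction as drawn is `C[CH:6]=[N+:9]=[N-:5].C/[CH:3]=[CH:8]/CO>>C[C@H:6]1[N:9]=[N:5][C@@H:8](CO)[C@@H:3]1C`. In the diazo compound, `C[CH:6]=[N+:9]=[N-:5]`, C6 carries a methyl group and one hydrogen and is doubly bonded to N9, the nitrogen with the formal positive charge; N5, the terminal nitrogen, has the formal negative charge. In the alkene, `C/[CH:3]=[CH:8]/CO`, C3 and C8 share the double bond; C3 carries a methyl group and one hydrogen, and C8 carries one hydrogen and a hydroxymethyl group. The drawn product is a ring of five atoms, running C6, N9, N5, C8, C3, with N9 and N5 joined by a double bond. The methyl groups stay on C6 and C3, and the hydroxymethyl group stays on C8. Two bonds form: C6-C3 links the two methyl-bearing carbons, and N5-C8 links the terminal nitrogen to the carbon with the hydroxymethyl group. Each alkene carbon takes one new bond, and C6 and N5, the two ends of the diazo unit, take the other ends. C6-N9 drops to a single bond, and C3-C8 drops to a single bond.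

The step drawn here, read from left to right, is a 1,3-dipolar cycloaddition of a diazo compound to an alkene.

For the energies along the path, energies are given in electronic energy at B3LYP-D3(BJ)/def2-SVP in the gas phase and a barrier is counted from the complex of the two partners, unless something else is named. Throughout, the charges are IAO charges and the bond orders are of Wiberg's kind, in the IAO basis.

The atoms to look at along the path are C6 and C3, and N5 and C8. 4% into the stretch of the path in which the bonds change, the electronic energy at B3LYP-D3(BJ)/def2-SVP in the gas phase stands at 9.6 kcal/mol above the complex of the two partners; C6-C3 is 2.61 Å long (bond order 0.07), N5-C8 is 2.66 Å long (0.06).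

How high is the barrier? The calculation finds a barrier of 17.8 kcal/mol at B3LYP-D3(BJ)/def2-SVP in the gas phase, in electronic energy, above the complex of the two partners. Beside it stands a barrier of 19.8 kcal/mol at ωB97M-V/def2-TZVP//B3LYP-D3(BJ)/def2-SVP in the gas phase, in electronic energy, above the complex of the two partners.

Where does the transition state lie? 36% of the stretch of the path in which the bonds change lies before the transition state. How far has the change in bond order gone there? At the transition state the two forming bonds stand, on average, at 32% of their change in bond order; under 40% counts as early and over 60% as late, so it is early; the per cent of the stretch measures something else, the place on the way. The path has a single stage.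

Beyond the transition state, the atoms to look at are again C6, C3, N5 and C8. 50% into the stretch of the path in which the bonds change, the electronic energy at B3LYP-D3(BJ)/def2-SVP in the gas phase stands at 14.6 kcal/mol above the complex of the two partners; C6-C3 is 2.04 Å long (bond order 0.57), N5-C8 is 2.22 Å long (0.45).

From the point at 50% of that stretch the energy has 45.0 kcal/mol yet to fall to the minimum at the product end of the path. The step has a reaction energy of -30.4 kcal/mol at B3LYP-D3(BJ)/def2-SVP in the gas phase, in electronic energy, between the minima at the two ends of the path. On the same geometries the more reliable ωB97M-V/def2-TZVP gives this step a reaction energy of -38.4 kcal/mol.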